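The forecaster in this case could see the two structures, the bonds that change, the level, the medium and what was asked. It could see no energy, no length and no bond order from the calculation. The step on the page is `C[Se@@:1]([CH2:7][C:4](C(F)(F)C(F)(F)F)=[CH2:3])=[O:2]>>C[Se:1][O:2][CH2:3][C:4](C(F)(F)C(F)(F)F)=[CH2:7]`.

The step drawn here, read from left to right, is a [2,3]-sigmatropic rearrangement of an allylic sulfoxide or selenoxide (the Mislow-Evans type).

The drawing can be read as follows. On the left, Se1 carries a methyl group, the oxygen O2 and the methylene carbon C7. C7 is joined to C4, which bears the pentafluoroethyl group and a double bond to the methylene end C3. On the right, O2 sits between Se1 and C3, and the double bond lies between C4 and C7. C3-O2 is the new bond and C7-Se1 is lost. C4-C7 rises to a double bond, while C3-C4 and Se1-O2 each drop to a single bond. The reacting atoms Se1, O2, C3, C4 and C7 form a ring of five atoms at the transition state.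

The forecaster reasoned that the selenium-oxygen bond was highly polarised and the oxygen nucleophilic. It judged the carbon-selenium bond to be weak and long, so that stretching it should cost little energy. The fluorinated group on C4 was thought to make C3 a poorer partner for the oxygen, which is probably mistaken, since this electron-withdrawing group should make C3 more electrophilic. On the forecaster's premise, that group should raise the barrier modestly. The forecaster concluded that the rearrangement should still be facile. A strong carbon-oxygen single bond should replace a weak carbon-selenium bond, and the forecaster inferred that the step should run clearly downhill. A strongly downhill step should have a transition state that resembles the reactant. The forecaster pictured the forming C3-O2 bond as still long at that point. The breaking C7-Se1 bond should be stretched only moderately, and the forecaster argued that carbon-selenium bonds were already long and soft. Its final picture was of a transition state early on the path.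

How high is the step? Throughout, barriers are counted from the reactant at its lowest located minimum; unless something else is named they are given in electronic energy, in the gas phase, at M06-2X/def2-TZVP//B3LYP-D3(BJ)/def2-SVP. The calculation arrives at a barrier in electronic energy above the reactant at its lowest located minimum at M06-2X/def2-TZVP//B3LYP-D3(BJ)/def2-SVP in the gas phase that comes to 14.9 kcal/mol. The blind forecast of 14.0 kcal/mol for the barrier in electronic energy above the reactant at its lowest located minimum at M06-2X/def2-TZVP//B3LYP-D3(BJ)/def2-SVP in the gas phase was 0.9 kcal/mol too low, which counts as a hit. For the step as a whole, the optimised structures give a reaction energy in electronic energy between the separate, relaxed molecules of the two sides at M06-2X/def2-TZVP//B3LYP-D3(BJ)/def2-SVP in the gas phase that comes to -14.9 kcal/mol.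

What does the structure at the top of the path look like? It has a single imaginary frequency of 293i cm-1. Of the stretching of the two forming and breaking bonds in the imaginary mode, C3-O2 makes up 77%. Now the bond being broken: the reactant holds C7-Se1 measuring 2.02 Å at the reactant end of the path. Next comes C7-Se1 measuring 2.41 Å at the transition state. The forecast of 2.35 Å for C7-Se1 was 0.06 Å too short, which counts as a hit. Now the new bond: the product holds C3-O2 measuring 1.42 Å at the product end of the path. Beside it stands C3-O2 measuring 2.05 Å at the transition state. The forecast of 2.05 Å for C3-O2 was exactly right, which counts as a hit.

How far has the bonding changed at this point? Here charges are IAO charges and bond orders are Wiberg bond orders in the IAO basis, at B3LYP-D3(BJ)/def2-SVP. The two bonds that form and break show a bond order of 0.37 for C3-O2 at the transition state and a bond order of 0.48 for C7-Se1. Within the allyl unit the computed values are a bond order of 1.35 for C4-C7 and a bond order of 1.47 for C3-C4, and the link between selenium and oxygen has a bond order of 1.16 for Se1-O2. C3-O2 has covered 36% of the way to its product bond order, and C7-Se1 has covered 40% of the way to its product bond order. The two forming and breaking bonds have made 38% of their change in bond order on average. At the transition state, C7-Se1 and C3-O2 are about equally far along. Along the path the bonds change in one stage. The blind forecast that the transition state would be early holds: the saddle point is early.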